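How far along its path does the saddle point of this step lie, and where does that place it among the steps of its class?

The groups on and next to the reacting atoms can be read from the reaction as drawn: `O=[C:5]([CH:4]=[N+:2]=[N-:7])[CH2:3]C(F)F>>[N:7]#[N:2].O=[C:5]=[CH:4][CH2:3]C(F)F`. The reactant `[N-:7]=[N+:2]=[CH:4][C:5](=O)[CH2:3]C(F)F` is an open-chain diazo ketone with no ring. C5 is a carbonyl carbon: it bears the oxygen atom and has two carbon neighbours, C4 and C3. C4 bears one hydrogen and the diazo group, whose inner nitrogen N2 carries the formal positive charge and whose terminal nitrogen N7 carries the formal negative charge. C3 is a methylene carbon with two hydrogens, and its remaining bond goes to a difluoromethyl group, whose carbon holds two fluorine atoms and one hydrogen. That group stands next to C3, and no fluorine sits on a reacting atom. As drawn, from left to right, this step is a Wolff rearrangement.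

Two bonds break and one forms. C4-N2 breaks, and the two nitrogen atoms leave as the molecule `[N:7]#[N:2]`. Within that unit, N2-N7 rises to a triple bond. C3-C5 breaks and C3-C4 forms, so the methylene carbon C3 moves from C5 to C4 and takes the difluoromethyl group with it. C5-C4 rises to a double bond. C5 keeps its oxygen, and the ketene `O=[C:5]=[CH:4][CH2:3]C(F)F` results, with a chain that runs from the oxygen through C5, C4 and C3 to the difluoromethyl carbon. C4 keeps its hydrogen and holds C3 where it held N2. One reactant gives two neutral products, and neither product bears a formal charge. All five bond changes belong to the same step. Of these, C3-C4, C3-C5 and C4-N2 are the forming and breaking bonds, and the question concerns how far these three have come at the saddle point.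

At B3LYP-D3(BJ)/def2-SVP in the gas phase: electronic energies, counted from the minimum at the reactant end of the path; a bond's progress is the share made of its change in Wiberg bond order between the path's two ends. The step has a barrier of 44.6 kcal/mol and a reaction energy of -24.5 kcal/mol. The saddle point has C3-C4 at 2.19 Å (bond order 0.19), C3-C5 at 1.60 Å (bond order 0.78) and C4-N2 at 2.25 Å (bond order 0.18). 42%: so far, on the mean, the three forming and breaking bonds have come at the saddle point; over 90 steps of the class, computed alike, the median is 40%, and the middle eight tenths run from 39% to 41%: this step lies at the upper edge of that span, within a point of its end. Cut in two at their median reaction energy, -23.2 kcal/mol, these steps stand so: the more downhill half has its saddle points at a median of 40%, the other half at 40%: within a point of each other: in this class the two halves do not part; this step is of the more downhill half. From class to class: of the 87 classes computed alike, the third whose median reaction energies are the most downhill (-107.9 kcal/mol to -31.5 kcal/mol) has its classes' saddle points at a median of 27%, the middle third 39%, the third at the uphill end (-9.5 kcal/mol to +39.7 kcal/mol) 51%; this step's class, at -23.2 kcal/mol, is of the middle third; for related steps textbooks know this direction, the more downhill the earlier the saddle point, as the Hammond postulate. Within one point of the median of this step's class: there lie eight of ten or more of its steps, and so much a next step of the class has to allow for. With the geometries unchanged, a better level, ωB97M-V/def2-TZVP, gives this step a barrier of 34.1 kcal/mol. For steps of this kind ωB97M-V/def2-TZVP puts the reaction energy about 10 kcal/mol lower than B3LYP-D3(BJ)/def2-SVP does, which would make it about -34 kcal/mol for this step. At ωB97M-V/def2-TZVP the median reaction energy for this step's class would be about -33 kcal/mol in place of -23.2 kcal/mol.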